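Let us begin with the substrate, `[CH2:2]=[C:8](c1ncnc2n(Cc3ccccc3)cnc21)OCC`, and with what sits on its double bond. C8 carries two groups: an ethoxy group through its oxygen, and a purine ring with a benzyl group on one nitrogen. C2, at the other side of the double bond, is a bare methylene end with only its two hydrogens. The partner is the trifluoromethyl radical, `[C:6](F)(F)F`, in which C6 bears three fluorines and has three bonds as drawn. Now we look across the board to the product, `F[C:6](F)([CH2:2][C:8](c1c2ncn(Cc3ccccc3)c2ncn1)OCC)F`. There C2-C6 is a new bond, and C2-C8 drops to a single bond. C8 keeps its ethoxy group and its purine ring, and is drawn with three bonds.

The change drawn is an addition of a carbon radical at the unsubstituted end of a vinyl arene.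

Two questions come straight from this drawing. How far apart are C2 and C6 in the transition state, and what has become of the bond between C2 and C8 there? At the saddle point we find C2-C6 at 2.61 Å at the transition state and a C2-C8 distance of 1.34 Å at the saddle point. Let us write the neighbouring pictures beside those values on the board: a C2-C8 distance of 1.33 Å at the path's reactant end, then a C2-C8 distance of 1.49 Å at the path's product end and a C2-C6 distance of 1.51 Å in the path's last minimum.

Now we turn to energies, and we keep to one setting: the measure is gas-phase free energy (298 K, 1 atm, Grimme's treatment of low modes), from the complex of both partners. The neural network potential OrbMol v2 provided the energies and coordinates. How high is the barrier to making the new bond? The calculation finds a barrier of 2.4 kcal/mol. And where does the step finish? For that we have a -43.1 kcal/mol reaction energy, between the path's two minima. One conformer and arrangement of the partners was followed, and a lower one is not ruled out. The potential imitates ωB97M-V with def2-TZVPD.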